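The forecaster thought of a retro-ene fragmentation the moment it saw the structures. The reaction as drawn is `C[C:7]1=[CH:6][C:2]1(C)[C:5](C)(N)[NH2:3]>>[H]/[N:3]=[C:5](/C)N.C[C:7]1=[C:2](C)[CH2:6]1`. C6 and C7 carry the double bond of a three-membered ring, and C2 is the third ring atom, with a methyl group on it. C2 also carries C5, which bears a methyl group, an amino group and N3, the amino nitrogen that holds H3. To reach the products, C6-H3 forms, H3-N3 breaks and C2-C5 breaks, while C5-N3 rises to a double bond, C7-C2 rises to a double bond and C6-C7 drops to a single bond.

The forecaster reasoned that the two nitrogens on C5 would weaken C2-C5, because the departing fragment would be a strongly stabilized amidine. It reasoned that moving the double bond from one ring edge to another should carry no large penalty. The forecaster thought that a carbon-carbon bond and a nitrogen-hydrogen bond would still have to go in a single step, and it judged that this should work against those gains. The forecaster inferred a barrier height from that balance. For the geometry, the forecaster assumed that H3 would stand roughly midway between N3 and C6 and slightly closer to N3. It reasoned that the shorter, stronger nitrogen-hydrogen bond would keep the hydrogen on that side. The forecaster concluded that the transition state would be central, with C2-C5 stretched but unbroken.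

Now to what a chemist wants to know first, the height of the climb. Unless something else is named, an energy here is an electronic energy at B3LYP-D3(BJ)/def2-SVP in the gas phase, and a barrier is counted from the minimum at the reactant end of the path. The calculation gives a barrier of 45.5 kcal/mol in electronic energy above the minimum at the reactant end of the path at B3LYP-D3(BJ)/def2-SVP in the gas phase. The blind forecast of 35.0 kcal/mol for the barrier in electronic energy above the minimum at the reactant end of the path at B3LYP-D3(BJ)/def2-SVP in the gas phase came out 10.5 kcal/mol too low. For the step as a whole, the computed balance is a -2.1 kcal/mol reaction energy in electronic energy between the minima at the two ends of the path at B3LYP-D3(BJ)/def2-SVP in the gas phase.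

Next, the hydrogen in transit, starting on the nitrogen side. The reactant has H3-N3 measuring 1.02 Å at the reactant end of the path, and the optimised saddle structure has H3-N3 measuring 1.40 Å at the transition state. The forecast of 1.30 Å for H3-N3 came out 0.10 Å too short, which counts as a hit. On the carbon side, the new bond ends with C6-H3 measuring 1.11 Å at the product end of the path, and the structure at the top of the climb has C6-H3 measuring 1.28 Å at the transition state. The forecast of 1.40 Å for C6-H3 came out 0.12 Å too long. The guess that H3 would stand slightly closer to N3 did not hold, as it stands closer to C6 at the transition state. The carbon-carbon bond that breaks shows C2-C5 measuring 1.56 Å at the reactant end of the path, then C2-C5 measuring 1.98 Å at the transition state.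

Distances tell a synthetic chemist where the atoms are, and bond orders tell how much bonding remains. Bond orders are Wiberg bond orders in the IAO basis and charges are IAO charges. The two bonds to the moving hydrogen show a C6-H3 bond order of 0.54 at the transition state and an H3-N3 bond order of 0.38. Turning to the bond that links the two fragments, the bond order of H3-N3 at the transition state, 0.38, is smaller than that of C2-C5, 0.50. The three bonds whose order shifts show a C5-N3 bond order of 1.35 at the transition state, a C7-C2 bond order of 1.34 and a C6-C7 bond order of 1.28.

The charges on the atoms handling the hydrogen come next. The hydrogen itself appears as H3 with a charge of 0.23 e at the reactant end of the path and H3 with a charge of 0.17 e at the transition state. The atom giving it up appears as N3 with a charge of -0.55 e at the reactant end of the path and N3 with a charge of -0.50 e at the transition state. The atom receiving it appears as C6 with a charge of -0.18 e at the reactant end of the path and C6 with a charge of -0.27 e at the transition state.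

That leaves the question of how far the reaction has come at the top. C6-H3 has made 57% of its change in bond order, and H3-N3 has made 59% of its change in bond order. C2-C5 has made 46% of its change in bond order. On average the three forming and breaking bonds stand at 54% of their change in bond order, with a synchronicity of 0.92 at the transition state. Along the path the bonds change in one stage. The blind forecast that the transition state would be central holds: this is a central transition state. With the geometries unchanged, a better level, ωB97M-V/def2-TZVP, gives this step a barrier of 53.6 kcal/mol and a reaction energy of +2.5 kcal/mol. In electronic energy the step is therefore uphill, not downhill.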